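How high is the barrier on this gold step, and where does the step end on the energy scale? Here is the step, start and end. `[Au+:2]<-1(<-[C:4]2N(C)C(=C(N2C)C)C)<-[C:1](c2c([NH2:5])ccc(-c3[nH]nc(c3)-c3ccc(C(F)(F)F)cc3)c2)#[C:3]1C>>[Au:2](<-[C:4]1N(C(C)=C(N1C)C)C)[C:1]1c2c(ccc(-c3[nH]nc(c3)-c3ccc(cc3)C(F)(F)F)c2)[NH2+:5][C:3]=1C`. Behind both geometries and energies stands OrbMol v2 (a neural network potential). Let us read the start together. Au2 holds the alkyne carbons C1 and C3 side-on. The ligands on Au2 at the start include a tetramethyl imidazolylidene carbene. C4, the ring carbon between the nitrogens of that carbene, is the atom bonded to Au2. C3 carries a methyl group, and C1 carries a benzene ring. On that benzene ring, the carbon next to the alkyne bears the amino nitrogen N5. Opposite N5 on the same ring sits a pyrazole, and the pyrazole in turn carries a phenyl ring with a trifluoromethyl group. The whole is a cation with one charge, treated without a counterion. As the drawing has it, C3-N5 forms, and Au2-C3 breaks. The step is the closure of a five-membered ring by a neighbouring heteroatom on a gold-bound alkyne. In the end drawing, that new ring holds C1, C3, N5 and the benzene carbons between C1 and N5. N5 now carries the positive charge and keeps its hydrogens, and Au2 stays on C1 and C4.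

The drawing leaves the shape along the way open. How far apart are C3 and N5 when the ring is forming? At the top C3-N5 is 2.30 Å, at the finish 1.52 Å. How does the metal let go of C3? Au2-C3 goes from 2.24 Å at the outset to 2.71 Å at the top and to 3.05 Å at the finish. What happens on the carbon that keeps the gold? At the outset Au2-C1 is 2.22 Å, at the top 2.09 Å, at the finish 2.05 Å. The angle Au2-C1-C3 reads 105° at the top, against 75° at the outset and 127° at the finish. What becomes of the alkyne bond itself? C1-C3 is 1.23 Å at the outset, 1.26 Å at the top and 1.33 Å at the finish. And what does the carbene do through all this? Au2-C4 is 2.04 Å at the outset, 2.04 Å at the top and 2.05 Å at the finish. The angle C4-Au2-C1 moves from 177° at the top to 179° at the finish.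

Now for the energies. OrbMol v2 imitates ωB97M-V/def2-TZVPD; a small network taught at that level on similar steps corrected its electronic energies. The electronic energies hold no zero-point energy. Energies are gas-phase electronic energy, counted from the first minimum. The step asks for a climb of 13.2 kcal/mol to the saddle point. The path began from one starting conformer. The step ends 7.4 kcal/mol below its start. The remaining steps of the cycle were left out.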